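`C=CC[N+:5](=[CH2:4])[O-:8].CO[C:3](C)=[CH2:6]`

Student: I swapped the methoxy group on C3 for a trifluoromethyl group, so what does that do to this reaction?

Tutor: Begin with what stays the same. Both reactions use the same partner, `C=CC[N+:5](=[CH2:4])[O-:8]`, in which C4 is doubly bonded to N5 and N5 carries O8. Both alkenes have a methylene end, C6, doubly bonded to C3, and both have a methyl group on C3. In both reactions C4-C6 forms and O8-C3 forms, while C4-N5 drops to a single bond and C6-C3 drops to a single bond. The product has a ring of five atoms: N5, C4, C6, C3 and O8.

Now the one difference: `[CH2:6]=[C:3](C)OC` has the methoxy group on C3, and `[CH2:6]=[C:3](C)C(F)(F)F` has the trifluoromethyl group there. The varied group is attached directly to C3, an atom that gains a bond in this step. That leaves two open questions. What does the swap do to the barrier? And what happens to each new bond at the saddle point?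

Take the barrier to begin with, and note the convention: barriers are counted from the separated molecules; unless something else is named they are given in electronic energy, in the gas phase, at ωB97M-V/def2-TZVP//B3LYP-D3(BJ)/def2-SVP. Each member's transition state is the endo one; the exo paths are not compared here. Endo and exo go by the alkene's methyl group here, and not by its trifluoromethyl or ether group. In the calculation, going from the methoxy member to the trifluoromethyl member lowers the barrier in electronic energy above the separated molecules at ωB97M-V/def2-TZVP//B3LYP-D3(BJ)/def2-SVP in the gas phase by 1.1 kcal/mol, from 13.5 kcal/mol to 12.4 kcal/mol.

Now look at the two saddle points, one bond at a time. The group stands on C3. The bond to ask about next is O8-C3. How long is it in each member? O8-C3 at the transition state of the methoxy member, 2.30 Å, is longer than that bond at the transition state of the trifluoromethyl member, 2.15 Å. And how far has that bond come? Bond orders are Wiberg bond orders in the IAO basis, at B3LYP-D3(BJ)/def2-SVP. On that scale, the share of its change in bond order that O8-C3 has made at the transition state of the trifluoromethyl member, 32%, is larger than that at the transition state of the methoxy member, 25%.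

What of C4-C6, the other new bond, which ends at C6, the neighbour of C3? The two members are about the same in the C4-C6 distance and the share of its change in bond order that C4-C6 has made, all at the transition state.

Where on the path do the two saddle points sit? The transition state is early in both members. And where does the step end? The reaction energy in electronic energy between the separate, relaxed molecules of the two sides at ωB97M-V/def2-TZVP//B3LYP-D3(BJ)/def2-SVP in the gas phase for the methoxy member, -38.7 kcal/mol, and that for the trifluoromethyl member, -38.0 kcal/mol, are about the same.

The geometries come with barriers of their own: the barrier in electronic energy above the separated molecules at B3LYP-D3(BJ)/def2-SVP in the gas phase for the trifluoromethyl member, 6.1 kcal/mol, is lower than that for the methoxy member, 7.9 kcal/mol.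

Does the O8-C3 distance at the transition state go along with the barrier here?

In this pair the lower barrier in electronic energy above the separated molecules at ωB97M-V/def2-TZVP//B3LYP-D3(BJ)/def2-SVP in the gas phase goes with the shorter O8-C3 distance at the transition state.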